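Start with the groups on the reacting atoms in `COC(=O)[c:6]1[n:5][n:3][cH:11][n:10][n:8]1.CO[C:7]#[C:2]C>>COC(=O)[C@:6]12[N:5]=[N:3][C@H:11]([N:10]=[N:8]1)[C:2](C)=[C:7]2OC`. Take the ring on the left: six ring atoms, four of them nitrogen and two of them carbon. C6 bears the methyl ester group and C11 bears a hydrogen. Each of these carbons has two nitrogen neighbours: N5 and N8 beside C6, N3 and N10 beside C11. Now the other partner. C7 and C2 are joined by a triple bond, C7 carries a methoxy group and C2 carries a methyl group.

The step drawn here, read from left to right, is a Diels-Alder reaction of an azine with an alkyne.

Which bonds must change? Two bonds form, C6-C7 and C11-C2. You can see what each one pairs: C6-C7 joins the carbon with the ester group to the carbon with the methoxy group, and C11-C2 joins the carbon with the hydrogen to the carbon with the methyl group. N5-N3 and N8-N10 each rises to a double bond. C6-N5, C6-N8, N3-C11 and N10-C11 each drops to a single bond. C7-C2 stands as a triple bond on the left and as a double bond on the right. On the right, three links connect C6 and C11: N5-N3, N8-N10 and C7-C2.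

You need two conventions for the path. The level is B3LYP-D3(BJ)/def2-SVP in the gas phase, the energies are given in electronic energy and a barrier is counted from the complex of the two partners, unless something else is named. The charges are IAO charges and the bond orders are of Wiberg's kind, in the IAO basis.

Now walk along the path with me. Where does the transition state lie? The transition state comes at 34% of the stretch of the path in which the bonds change. Keep your eye on C6-C7 and C11-C2 there. 34% of the way along the stretch of the path in which the bonds change, the electronic energy at B3LYP-D3(BJ)/def2-SVP in the gas phase lies 17.7 kcal/mol above the complex of the two partners; C6-C7 measures 2.57 Å (bond order 0.15), C11-C2 measures 1.98 Å (0.44).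

How high is the barrier? The calculation gives a 17.7 kcal/mol barrier at B3LYP-D3(BJ)/def2-SVP in the gas phase, in electronic energy, above the complex of the two partners. Beside it stands a 21.0 kcal/mol barrier at ωB97M-V/def2-TZVP//B3LYP-D3(BJ)/def2-SVP in the gas phase, in electronic energy, above the complex of the two partners.

Do C6-C7 and C11-C2 change together, or one after the other? Along the path C6-C7 lags behind C11-C2. C11-C2 is half changed at 38% of the stretch of the path in which the bonds change, and C6-C7 is half changed at 68% of that stretch. How far have the two forming bonds come at the transition state? Early or late is judged here by the bond orders: on average the two forming bonds have come 29% of their way at the transition state (early under 40%, late over 60%), which makes it early; the place on the way, in per cent of the stretch, is a second measure. The path runs in one stage.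

Move along the path now and read C6-C7 and C11-C2 again. 76% of the way along the stretch of the path in which the bonds change, the electronic energy at B3LYP-D3(BJ)/def2-SVP in the gas phase lies 3.7 kcal/mol below the complex of the two partners; C6-C7 measures 1.99 Å (bond order 0.60), C11-C2 measures 1.56 Å (0.91).

The path goes on beyond the point at 76% of that stretch: the energy there is still 31.2 kcal/mol above the minimum at the product end of the path. The calculation arrives at a reaction energy of -34.9 kcal/mol at B3LYP-D3(BJ)/def2-SVP in the gas phase, in electronic energy, between the minima at the two ends of the path.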